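Let us start with what sits on the reacting atoms, and we put both molecules on the board: `Fc1ccc([N:5]=[N+:3]=[N-:2])cc1` and `C/[CH:6]=[CH:1]\OC(F)(F)F`. In the first molecule, N5 carries the fluorinated aryl ring, N3 stands in the middle of the azide, and N2 is its bare terminal nitrogen. In the second, C1 and C6 share the double bond. C1 carries the trifluoromethoxy group through its oxygen, and C6 carries the methyl group.

Each end of the azide can reach each end of the double bond, so we have a fork. The trifluoromethoxy-bearing carbon at substituted nitrogen path makes N5-C1 and N2-C6 and ends at `C[C@@H:6]1[N:2]=[N:3][N:5](c2ccc(F)cc2)[C@@H:1]1OC(F)(F)F`. The trifluoromethoxy-bearing carbon at terminal nitrogen path makes N5-C6 and N2-C1 and ends at `C[C@H:6]1[C@@H:1](OC(F)(F)F)[N:2]=[N:3][N:5]1c1ccc(F)cc1`. Both products have a five-membered ring holding all three nitrogens and both alkene carbons. On both paths, C1-C6 and N5-N3 each drop to a single bond. The same atoms react either way, and only the pairing differs.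

Which pairing should we bet on? We have a blind forecast in hand, made from the structures alone. The forecaster reasoned that the oxygen lone pair would push density onto C6. It thought that the methyl group would add a little more, which is probably mistaken, since a methyl group on C6 tends to push π density towards C1. The forecaster reasoned that C1 would be the electrophilic end of the double bond. The forecaster thought that the fluorines would weaken the oxygen's push and leave its direction unchanged. The forecaster argued that electron-rich C6 should pair with electron-poor N2, leaving C1 for N5. It reasoned that the other orientation would set electron-rich C6 on electron-rich N5. The forecaster expected that the trifluoromethoxy-bearing carbon at substituted nitrogen path would have the lower barrier. The forecaster judged that the weakened push would reduce the preference, and it guessed a figure for the gap.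

Now we need energies, and our convention is this: unless something else is named, barriers are counted from the separated molecules and given in electronic energy, in the gas phase, at ωB97M-V/def2-TZVP//B3LYP-D3(BJ)/def2-SVP. The blind forecast that the trifluoromethoxy-bearing carbon at substituted nitrogen path would have the lower barrier holds: the barrier in electronic energy above the separated molecules at ωB97M-V/def2-TZVP//B3LYP-D3(BJ)/def2-SVP in the gas phase on the trifluoromethoxy-bearing carbon at terminal nitrogen path, 22.0 kcal/mol, is higher than that on the trifluoromethoxy-bearing carbon at substituted nitrogen path, 20.8 kcal/mol. On the size of the separation, the blind forecast of 4.0 kcal/mol for the gap by which the trifluoromethoxy-bearing carbon at substituted nitrogen path would lie below the other, both barriers taken in electronic energy above the separated molecules at ωB97M-V/def2-TZVP//B3LYP-D3(BJ)/def2-SVP in the gas phase, came out 2.8 kcal/mol too large. In the calculation, the barrier in electronic energy above the separated molecules at ωB97M-V/def2-TZVP//B3LYP-D3(BJ)/def2-SVP in the gas phase of the trifluoromethoxy-bearing carbon at terminal nitrogen path lies 1.2 kcal/mol above that of the trifluoromethoxy-bearing carbon at substituted nitrogen path. The fork resolves this way: the trifluoromethoxy-bearing carbon at substituted nitrogen path is favoured over the trifluoromethoxy-bearing carbon at terminal nitrogen path, of the paths computed.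

What do the two saddle points look like? At each one the reacting atoms form a ring of five atoms. We need one more convention at the board: the bond orders are of Wiberg's kind, in the IAO basis and the charges are IAO charges, at B3LYP-D3(BJ)/def2-SVP. As for position along the reaction coordinate, the transition state is early in both paths.

Take the new bonds at one saddle point, where the optimised structure has 2.19 Å for N5-C1 and 2.07 Å for N2-C6 at the transition state of the trifluoromethoxy-bearing carbon at substituted nitrogen path. The two alkene carbons there carry a charge of 0.06 e on C1 and a charge of -0.14 e on C6. At the other saddle point we see 2.18 Å for N5-C6 and 2.10 Å for N2-C1 at the transition state of the trifluoromethoxy-bearing carbon at terminal nitrogen path. Its alkene carbons carry a charge of 0.03 e on C1 and a charge of -0.10 e on C6. For the two azide ends, the two paths are about the same in the charge on N5 and the charge on N2, all at the transition state.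

Past the saddle points come the two products, and the reaction energy in electronic energy between the separate, relaxed molecules of the two sides at ωB97M-V/def2-TZVP//B3LYP-D3(BJ)/def2-SVP in the gas phase on the trifluoromethoxy-bearing carbon at terminal nitrogen path, -29.3 kcal/mol, is higher than that on the trifluoromethoxy-bearing carbon at substituted nitrogen path, -33.1 kcal/mol. One check remains, at the level of the geometries, where the barrier in electronic energy above the separated molecules at B3LYP-D3(BJ)/def2-SVP in the gas phase on the trifluoromethoxy-bearing carbon at terminal nitrogen path, 15.7 kcal/mol, is higher than that on the trifluoromethoxy-bearing carbon at substituted nitrogen path, 14.4 kcal/mol.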